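Student: When somebody quotes a barrier for this cycloaddition, how far does the number depend on the level at which it was evaluated?

Tutor: Let us begin with the two molecules as drawn. In `[CH:5]#[N+:1][CH2-:7]` the nitrogen N1 carries a formal positive charge and sits between two carbon ends: C5, which bears one hydrogen and is drawn with a triple bond to N1, and C7, a methylene carbon with a formal negative charge. In `CO[C:8](C)=[CH2:3]` the double bond joins C3, an unsubstituted methylene end, to C8, which bears a methyl group and a methoxy group.

The product is `CO[C@@:8]1(C)[CH2:7][N:1]=[CH:5][CH2:3]1`, a five-membered ring. To close it, C5-C3 forms and C7-C8 forms. C3-C8 drops to a single bond, and C5-N1 drops from a triple to a double bond. The carbon that bears the methoxy group is thus bonded to C7, and the methylene end of the alkene to C5. C8 now has four different neighbours and is a stereocentre in the product.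

That is what the drawings tell us. What remains open is a matter of energy. How high is the saddle point above the two separate molecules, and what does each level say about that height?

A word on convention before any number: what follows is electronic energy at B3LYP-D3(BJ)/def2-SVP in the gas phase wherever nothing else is named, with each barrier counted from the separated molecules. The saddle point and the minima on both sides were optimised at B3LYP-D3(BJ)/def2-SVP, and every other level is a single point on those geometries.

For the geometry's own level, the calculation finds a 12.3 kcal/mol barrier in electronic energy above the separated molecules at B3LYP-D3(BJ)/def2-SVP in the gas phase. The step also has a reaction energy in electronic energy between the separate, relaxed molecules of the two sides at B3LYP-D3(BJ)/def2-SVP in the gas phase that comes to -63.6 kcal/mol.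

Next comes the level whose name differs only by the missing correction term, with a 19.0 kcal/mol barrier in electronic energy above the separated molecules at B3LYP/def2-SVP//B3LYP-D3(BJ)/def2-SVP in the gas phase. Set against the geometry's own level, in electronic energy in the gas phase, the change from B3LYP-D3(BJ)/def2-SVP to B3LYP/def2-SVP//B3LYP-D3(BJ)/def2-SVP raises the barrier, counted from the separated molecules, by 6.8 kcal/mol. Between the two sides this single point has a reaction energy in electronic energy between the separate, relaxed molecules of the two sides at B3LYP/def2-SVP//B3LYP-D3(BJ)/def2-SVP in the gas phase that comes to -56.8 kcal/mol.

The remaining level yields a 14.9 kcal/mol barrier in electronic energy above the separated molecules at ωB97X-D/def2-SVP//B3LYP-D3(BJ)/def2-SVP in the gas phase, and with it a reaction energy in electronic energy between the separate, relaxed molecules of the two sides at ωB97X-D/def2-SVP//B3LYP-D3(BJ)/def2-SVP in the gas phase that comes to -72.3 kcal/mol. As for the shift, in electronic energy in the gas phase, the change from B3LYP-D3(BJ)/def2-SVP to ωB97X-D/def2-SVP//B3LYP-D3(BJ)/def2-SVP raises the barrier, counted from the separated molecules, by 2.7 kcal/mol.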